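`C[N@@+:8](c1cc(F)cc(F)c1)([CH2:9][C:5]#[CH:1])[O-:3]`

Notes to self, structures first. On the left, N8 carries four different groups: a methyl, a phenyl ring with a fluorine at each meta position, the oxygen O3, and the methylene carbon C9. C9 is bonded to the alkyne carbon C5, and C1 is the terminal alkyne carbon with its one hydrogen. The step as drawn: `C[N@@+:8](c1cc(F)cc(F)c1)([CH2:9][C:5]#[CH:1])[O-:3]>>C[N:8](c1cc(F)cc(F)c1)[O:3][CH:1]=[C:5]=[CH2:9]`. As drawn, from left to right, this step is a [2,3] shift of propargylamine N-oxides to O-allenyl hydroxylamines. The reactant has a formal plus charge on N8 and a formal minus charge on O3, and the drawing gives N8 a defined configuration. The product has no formal charges and no stereo mark at N8, which now has three neighbours. Its oxygen O3 is a two-coordinate link between N8 and the carbon chain. C1-O3 forms, joining that oxygen to the former terminal alkyne carbon. C9-N8 breaks, leaving C9 as the methylene end of the chain. C5-C9 rises to a double bond. C1-C5 is drawn triple in the reactant and double in the product, so C1, C5 and C9 make up an allene with C5 in the middle and O3 on C1. Electronic energies in the gas phase are used throughout; by reaction energy is meant the difference between the reactant and the product, each at its lowest located minimum; the two levels differ in how the energy is computed, not in the structures: the geometries are those of B3LYP-D3(BJ)/def2-SVP. For this step the calculation gives a reaction energy of -30.3 kcal/mol at B3LYP/def2-SVP and of -27.3 kcal/mol at B3LYP-D3(BJ)/def2-SVP: a shift of +3.0 kcal/mol. In this class, with 36 steps counted, shifts run from +0.5 kcal/mol to +3.1 kcal/mol in eight cases of ten, with a median of +2.6 kcal/mol; this step, one of those counted, lies inside that span. For a further step of this class, add 2.6 kcal/mol to the value at B3LYP/def2-SVP, and the result estimates that step's reaction energy at B3LYP-D3(BJ)/def2-SVP; 2.1 kcal/mol is the margin (how far that span reaches from its median); the margin is on the shift between the two levels alone, not on how accurate either level is; in this class the margin exceeds half of the median shift (2.1 kcal/mol against 2.6 kcal/mol): eight of ten counted steps shift the same way, by anything from +0.5 kcal/mol to +3.1 kcal/mol, so the rule gives the direction rather than the size. This step by the rule: -30.3 kcal/mol plus 2.6 kcal/mol comes to -27.7 kcal/mol; at B3LYP-D3(BJ)/def2-SVP the calculation gives -27.3 kcal/mol; the two values lie 0.4 kcal/mol apart, inside the margin; if the 2.6 kcal/mol is left out, the gap comes to 3.0 kcal/mol. With the geometries unchanged, a better level, ωB97M-V/def2-TZVP, gives this step a reaction energy of -20.1 kcal/mol.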